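The ring of atoms in which the bonds change can be traced in the reaction as drawn, `FC(F)(F)c1cccc([C:5]([CH2:6][O:4][CH:7]=[CH2:2])=[CH2:8])c1>>FC(F)(F)c1cccc([C:5](=[CH2:6])[CH2:8][CH2:2][CH:7]=[O:4])c1`. Starting at the terminal methylene carbon C2 and walking through C7, O4, C6 and C5 to the methylene carbon C8, one passes six atoms, and a new bond between C2 and C8 closes them into a ring. C2-C8 forms and O4-C6 breaks. C7-O4 rises to a double bond, and C6-C5 rises to a double bond. C2-C7 drops to a single bond, and C5-C8 drops to a single bond. The aryl ring with its trifluoromethyl group stands on C5 in both structures, outside the ring of six. The step drawn here, read from left to right, is a Claisen-type [3,3]-sigmatropic rearrangement of an allyl vinyl or allyl aryl ether, sulfide or amine. In the calculation, the six reacting atoms lie at the saddle point roughly as in the boat form of cyclohexane.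

What remains open concerns a single saddle point. How high does it stand above the reactant? How does that number move with the kind of energy quoted, with the level of theory and with the medium?

Energies are given in electronic energy at ωB97M-V/def2-TZVP//B3LYP-D3(BJ)/def2-SVP in the gas phase, unless something else is named, and a barrier is counted from the reactant at its lowest located minimum. For this step the calculation finds a barrier of 34.8 kcal/mol in electronic energy above the reactant at its lowest located minimum at ωB97M-V/def2-TZVP//B3LYP-D3(BJ)/def2-SVP in the gas phase.

The kinds of energy can now be taken in turn. The zero-point correction leaves a barrier of 33.4 kcal/mol in electronic energy with zero-point energy above the reactant at its lowest located minimum at ωB97M-V/def2-TZVP//B3LYP-D3(BJ)/def2-SVP in the gas phase. Enthalpy comes next, with a barrier of 33.0 kcal/mol in enthalpy above the reactant at its lowest located minimum at ωB97M-V/def2-TZVP//B3LYP-D3(BJ)/def2-SVP in the gas phase. The free energy of activation is the difference in Gibbs free energy between the transition state and the reactant. For this saddle point it appears as a barrier of 35.3 kcal/mol in free energy (harmonic, 1 atm) above the reactant at its lowest located minimum at ωB97M-V/def2-TZVP//B3LYP-D3(BJ)/def2-SVP in the gas phase. The treatment of the low modes then brings a barrier of 34.4 kcal/mol in free energy (low modes after Grimme, 1 atm) above the reactant at its lowest located minimum at ωB97M-V/def2-TZVP//B3LYP-D3(BJ)/def2-SVP in the gas phase. A change of standard state comes last. The harmonic treatment then has a barrier of 35.3 kcal/mol in free energy (harmonic, 1 M) above the reactant at its lowest located minimum at ωB97M-V/def2-TZVP//B3LYP-D3(BJ)/def2-SVP in the gas phase. The treatment of the low modes has a barrier of 34.4 kcal/mol in free energy (low modes after Grimme, 1 M) above the reactant at its lowest located minimum at ωB97M-V/def2-TZVP//B3LYP-D3(BJ)/def2-SVP in the gas phase.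

The next question keeps the geometries fixed and changes only the method applied to them. With the saddle point and the minima on both sides kept as optimised at B3LYP-D3(BJ)/def2-SVP, the barrier in electronic energy above the reactant at its lowest located minimum in the gas phase comes to 29.4 kcal/mol at B3LYP-D3(BJ)/def2-SVP, 27.9 kcal/mol at B3LYP-D3(BJ)/6-31G(d), 36.0 kcal/mol at M06-2X/def2-TZVP and 34.8 kcal/mol at ωB97M-V/def2-TZVP. Read as shifts, going from B3LYP-D3(BJ)/def2-SVP to B3LYP-D3(BJ)/6-31G(d)//B3LYP-D3(BJ)/def2-SVP, in electronic energy in the gas phase, lowers the barrier, counted from the reactant at its lowest located minimum, by 1.5 kcal/mol, and going from B3LYP-D3(BJ)/def2-SVP to M06-2X/def2-TZVP//B3LYP-D3(BJ)/def2-SVP, in electronic energy in the gas phase, raises the barrier, counted from the reactant at its lowest located minimum, by 6.6 kcal/mol.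

The medium is the remaining variable. For acetonitrile, going from the gas phase to a conductor-like polarizable continuum model of acetonitrile at B3LYP-D3(BJ)/def2-SVP, in electronic energy, moves the barrier, counted from the reactant at its lowest located minimum, by 0.7 kcal/mol, which counts as about the same, and going from the gas phase to the SMD (solvation model based on density) continuum model of acetonitrile at B3LYP-D3(BJ)/def2-SVP, in electronic energy, moves the barrier, counted from the reactant at its lowest located minimum, by 0.8 kcal/mol, which counts as about the same. For toluene, going from the gas phase to a conductor-like polarizable continuum model of toluene at B3LYP-D3(BJ)/def2-SVP, in electronic energy, moves the barrier, counted from the reactant at its lowest located minimum, by 0.3 kcal/mol, which counts as about the same, and going from the gas phase to the SMD (solvation model based on density) continuum model of toluene at B3LYP-D3(BJ)/def2-SVP, in electronic energy, moves the barrier, counted from the reactant at its lowest located minimum, by 0.8 kcal/mol, which counts as about the same.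

The path leads to `[CH2:6]=[C:5]([CH2:8][CH2:2][CH:7]=[O:4])c1cccc(C(F)(F)F)c1`, where C7 carries the new double bond to oxygen and C5 the new double bond to C6. The step has a reaction energy in electronic energy between the minima at the two ends of the path at B3LYP-D3(BJ)/def2-SVP in the gas phase that comes to -16.2 kcal/mol. It also has a reaction energy in electronic energy between the minima at the two ends of the path at ωB97M-V/def2-TZVP//B3LYP-D3(BJ)/def2-SVP in the gas phase that comes to -17.0 kcal/mol.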